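`C[Si](C)(C)[N:7]=[N+:5]=[N-:2].c1coc([C:9]#[CH:1])c1`

The ring to watch has five atoms at the saddle point: N7, N5 and N2 from the azide, C9 and C1 from the alkyne. On the page, the step is `C[Si](C)(C)[N:7]=[N+:5]=[N-:2].c1coc([C:9]#[CH:1])c1>>C[Si](C)(C)[n:7]1[n:5][n:2][c:9](-c2ccco2)[cH:1]1`. As drawn, from left to right, this step is a 1,3-dipolar cycloaddition of an azide to an alkyne.

I read the drawing the way I read any coupling I plan to run. The azide `C[Si](C)(C)[N:7]=[N+:5]=[N-:2]` is a chain of three nitrogens, with the trimethylsilyl group on N7, N5 in the middle and N2 at the open end. The alkyne `[CH:1]#[C:9]c1ccco1` has its furan ring on C9 and a hydrogen on C1. Two bonds form, N7-C1 and N2-C9, and the ends of the two molecules join up. The product `C[Si](C)(C)[n:7]1[cH:1][c:9](-c2ccco2)[n:2][n:5]1` has a ring of three nitrogens and two carbons, with the silicon group on N7 and the furan on C9. The triple bond of the alkyne is gone from the drawing.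

The saddle point and the minima on both sides were optimised at B3LYP-D3(BJ)/def2-SVP, and each other level here is a single point on those structures. What does it cost to bring the two molecules to that saddle point? What is the energy balance of the whole step? And how far do those two numbers differ from level to level?

The level is B3LYP-D3(BJ)/def2-SVP in the gas phase, the energies are given in electronic energy and a barrier is counted from the separated molecules, unless something else is named. For this pair of molecules the calculation gives a barrier of 15.0 kcal/mol at B3LYP-D3(BJ)/def2-SVP in the gas phase, in electronic energy, above the separated molecules. The step as a whole comes with a reaction energy of -69.1 kcal/mol at B3LYP-D3(BJ)/def2-SVP in the gas phase, in electronic energy, between the separate, relaxed molecules of the two sides.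

The basis set stays the same through all three levels, and only the part of the name in front of it differs. Next in line stands a barrier of 21.0 kcal/mol at B3LYP/def2-SVP//B3LYP-D3(BJ)/def2-SVP in the gas phase, in electronic energy, above the separated molecules. The balance of the step there is a reaction energy of -62.9 kcal/mol at B3LYP/def2-SVP//B3LYP-D3(BJ)/def2-SVP in the gas phase, in electronic energy, between the separate, relaxed molecules of the two sides. In electronic energy in the gas phase, the change from B3LYP-D3(BJ)/def2-SVP to B3LYP/def2-SVP//B3LYP-D3(BJ)/def2-SVP raises the barrier, counted from the separated molecules, by 6.0 kcal/mol.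

The third level remains. Its single points give a barrier of 19.0 kcal/mol at ωB97X-D/def2-SVP//B3LYP-D3(BJ)/def2-SVP in the gas phase, in electronic energy, above the separated molecules. For the whole step they give a reaction energy of -76.0 kcal/mol at ωB97X-D/def2-SVP//B3LYP-D3(BJ)/def2-SVP in the gas phase, in electronic energy, between the separate, relaxed molecules of the two sides. In electronic energy in the gas phase, the change from B3LYP-D3(BJ)/def2-SVP to ωB97X-D/def2-SVP//B3LYP-D3(BJ)/def2-SVP raises the barrier, counted from the separated molecules, by 4.0 kcal/mol. Outside that comparison, ωB97M-V/def2-TZVP, which benchmarks usually find more accurate, gives this step a barrier of 20.3 kcal/mol and a reaction energy of -69.6 kcal/mol on the same geometries.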